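Which ring of atoms carries the bond changes in `N/[CH:6]=[C:5](\N)C[C:3](O)=[O:9]>>N[CH:6]1[O:9][C:3]2(O)C[C:5]21N`? Sorted by what happens to the bonds, this step stands with steps that start from one molecule, from a public data set, recomputed at one level, in which likewise a carbon-carbon bond forms, a carbon-oxygen bond forms, a carbon-carbon double bond becomes a single bond and a carbon-oxygen double bond becomes a single bond. For the class it counts which bonds change and which of them share an atom, nothing else in the molecule; no member has more than 9 non-hydrogen atoms.

Which atoms make up that ring? At the saddle point the reacting atoms form a ring of four: C3, C5, C6 and O9. Two of its edges are new bonds, C3-C5 and C6-O9. The other two edges are double bonds of the reactant, C5-C6 and C3-O9, and each drops to a single bond.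

What is the reactant? It is one open-chain molecule. C6 bears an amino group and one hydrogen. C5 bears a second amino group and a methylene carbon, which links it to C3. C3 is the carbon of a carboxylic acid group, with O9 as its carbonyl oxygen beside a hydroxyl group.

What does the step make? The product is a bicycle: a three-membered ring of C3, C5 and the methylene carbon shares the new C3-C5 bond with a four-membered ring completed by O9 and C6. O9 is now an ether oxygen between C3 and C6. C3 bears the hydroxyl group, and C5 the amino group, each as a saturated ring-fusion carbon. C6 bears O9, its amino group and its hydrogen.

Both barriers count from the minimum at the reactant end of the path, at B3LYP-D3(BJ)/def2-SVP in the gas phase, with geometries and harmonic frequencies of that level; in this class one molecule passes through the saddle point. At absolute zero the vibrations still hold energy, the zero-point energy; its change up to the saddle point corrects the electronic barrier. This step's barrier is 63.5 kcal/mol in electronic energy and 62.4 kcal/mol with zero-point energy: a correction of -1.1 kcal/mol. Counted over 107 of the class's steps, the correction has a median of -1.6 kcal/mol; the middle four fifths reach from -2.5 kcal/mol to -1.0 kcal/mol; the step told here lies inside that range. On a further step of the class take 1.6 kcal/mol off the electronic barrier and keep a margin of 0.9 kcal/mol: that held in at least four of five counted steps. 63.5 kcal/mol less 1.6 kcal/mol leaves 61.9 kcal/mol; computed: 62.4 kcal/mol; the gap, 0.5 kcal/mol, lies inside the margin.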